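`C=C[N:6]=[N+:8]=[N-:9].C/[CH:4]=[CH:1]/[N+](=O)[O-]>>C=C[N:6]1[N:8]=[N:9][C@H:1]([N+](=O)[O-])[C@H:4]1C`

`C=C[N:6]=[N+:8]=[N-:9].CS(=O)(=O)/[CH:1]=[CH:4]/C>>C=C[N:6]1[N:8]=[N:9][C@@H:1](S(C)(=O)=O)[C@@H:4]1C`

One class holds both reactions shown: taken from left to right as drawn, either one is a 1,3-dipolar cycloaddition of an azide to an alkene.

The single change between the two reactions is the group on C1: a nitro group in the nitro member, a methylsulfonyl group in the methylsulfonyl member. On the left-hand side of each member stand two molecules: the same azide in both, with a vinyl group on N6 and the chain N6, N8, N9, and an alkene whose double bond joins C4, which carries a methyl group, to C1. On the right-hand side stands one molecule with a five-membered ring. Its ring atoms are N6, N8, N9, C1 and C4, in that sequence. The bond changes are the same in both members. N6-C4 is a new bond, and N9-C1 is a new bond. C4-C1 drops to a single bond, and so does N6-N8. Every pair of atoms bonded on the left-hand side stays bonded on the right-hand side. The formal charges of the azide chain are absent from the right-hand side. The changed group sits directly on C1, an atom whose bonds change: the nitro member has it attached through nitrogen, the methylsulfonyl member through sulfur. On the left-hand side C1 is an alkene carbon; on the right-hand side it is a ring carbon bonded to N9 and C4.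

Either member's reaction energy is a difference between the separate, relaxed molecules of the two sides: right-hand side less left-hand side; the four reaction energies are electronic energies, computed for the gas phase; the structures of reactants and products were optimised once, at B3LYP-D3(BJ)/def2-SVP, and both levels use them; reaction energies are ranked with their signs, the more negative being the lower, and not ranked at 1.0 kcal/mol or less apart. At M06-2X/def2-TZVP the reaction energy of the nitro member is -26.4 kcal/mol and that of the methylsulfonyl member -30.2 kcal/mol; the difference comes to 3.8 kcal/mol, and the lower value belongs to the methylsulfonyl member. Taken at ωB97M-V/def2-TZVP, the reaction energy is -29.7 kcal/mol in the nitro member's case and -33.2 kcal/mol in the methylsulfonyl member's; the two differ by 3.5 kcal/mol, with the methylsulfonyl member the lower. Subtracting the nitro member's reaction energy from the methylsulfonyl member's gives the energy of a formal exchange: the methylsulfonyl member's reaction forwards, the nitro member's backwards. On going from M06-2X/def2-TZVP to ωB97M-V/def2-TZVP the reaction energy of the nitro member shifts by -3.3 kcal/mol, the one of the methylsulfonyl member by -3.0 kcal/mol; the difference was -3.8 kcal/mol and becomes -3.5 kcal/mol: a change of 0.3 kcal/mol. For 837 counted pairs from 758 reactions of the class, the median sizes are 3.3 kcal/mol for the shift of a reaction energy and 0.2 kcal/mol for the change of a difference; in eight pairs out of ten the change stays at 0.4 kcal/mol or less; ranking is possible at M06-2X/def2-TZVP for 538 pairs: at ωB97M-V/def2-TZVP the ranking comes out the same in 514, opposite in none, too close to call in 24; the pairs counted for the class include this pair. In the case of one more pair from this class, take the difference as it stands at M06-2X/def2-TZVP and use that value at ωB97M-V/def2-TZVP: eight pairs out of ten stay within 0.4 kcal/mol; the ranking is kept in 514 of 538 ranked pairs; for a single reaction energy the median shift is 3.3 kcal/mol: at least twice a difference's 0.2 kcal/mol; the counts compare one setting with the other and give no verdict on either level. This pair's own difference changes by 0.3 kcal/mol between the two settings, within the rule's 0.4 kcal/mol; at M06-2X/def2-TZVP as at ωB97M-V/def2-TZVP, the lower reaction energy belongs to the methylsulfonyl member.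

How often such an estimate holds was counted on some computed cases of the class; for further cases it may hold less often.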